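The ring in which the bonds change holds five reacting atoms at the saddle point of this reaction: `CC(C)/[CH:4]=[S+:7]/[O-:6].CCOC(=O)[C:5]#[CH:1]>>CCOC(=O)[C:5]1=[CH:1][C@@H:4](C(C)C)[S:7][O:6]1`. As drawn, from left to right, this step is a 1,3-dipolar cycloaddition of a sulfine (a thiocarbonyl oxide) to an alkyne. The sulfine `CC(C)/[CH:4]=[S+:7]/[O-:6]` carries its reacting atoms in a chain of three, C4, S7 and O6, with S7 in the middle. C4 bears one hydrogen and an isopropyl group, and a double bond joins it to S7. S7 has a formal positive charge and a single bond to O6, which has a formal negative charge. As drawn, the isopropyl group and O6 stand trans to each other across the C4-S7 double bond.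

The alkyne `[CH:1]#[C:5]C(=O)OCC` has a triple bond between C1 and C5. C1 is its terminal carbon and bears one hydrogen. C5 bears the ethyl ester group, attached through the carbonyl carbon of that group. No bond to a hydrogen, to the isopropyl group or to the ester group changes as drawn.

Two bonds form, and each joins an outer atom of the sulfine chain to an alkyne carbon. C4-C1 forms between the isopropyl-bearing carbon and the hydrogen-bearing alkyne carbon. O6-C5 forms between the oxygen and the ester-bearing alkyne carbon. C4-S7 drops to a single bond. C1-C5 drops to a double bond. S7 and O6 are joined by a single line on both sides of the arrow as drawn.

The product `CCOC(=O)[C:5]1=[CH:1][C@@H:4](C(C)C)[S:7][O:6]1` is a neutral five-membered ring. New in it are the ring itself and a stereocentre at C4, drawn as one configuration, where the hydrogen and the isopropyl group now stand beside two ring single bonds. C5 bears the ester group and O6, C1 bears its hydrogen, and S7 and O6 carry no formal charge.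

In this class two molecules meet at the saddle point; level, geometries and harmonic frequencies: B3LYP-D3(BJ)/def2-SVP; ideal gases, 298.15 K, 1 atm each; barriers count from the separated molecules. Added here are the changes in zero-point energy and thermal enthalpy and the entropy term, which is minus the temperature times the change in entropy. In electronic energy 7.4 kcal/mol, in free energy 20.7 kcal/mol: this reaction's correction comes to +13.3 kcal/mol. The entropy term alone comes to +12.8 kcal/mol: at the saddle point two molecules move as one unit, and free motion has turned into vibration. Four in five of 615 counted reactions of the class show a correction from +12.6 kcal/mol to +15.3 kcal/mol, median +13.8 kcal/mol; here it lies inside that range. A margin of 1.5 kcal/mol around the electronic barrier plus 13.8 kcal/mol took in at least four in five of these reactions: keep it for a further reaction. For this reaction the sum is 21.2 kcal/mol, the computed barrier 20.7 kcal/mol: a gap of 0.5 kcal/mol, inside the margin. The def2-SVP basis is too small for the bonds of oxidised sulfur. B3LYP-D3(BJ)/def2-SVP puts this step's electronic barrier too low: on the same geometries ωB97M-V/def2-TZVP gives 18.8 kcal/mol.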